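Two bonds change in `O(C[C@H]1N(CCC1)Cc1c[nH]c2c1nc(N)n[c:3]2[O-:9])C.[CH3:2][Br:6]>>C(c1c2c([nH]c1)[c:3](nc(N)n2)[O:9][CH3:2])N1CCC[C@H]1COC.[Br-:6]`: O9-C2 forms and C2-Br6 breaks. The drawing shows an SN2 attack on an alkyl halide by an aryloxide. I read the two sides. In the substrate O9 carries the negative charge and is bonded to C3. In the bromomethane C2 carries three hydrogens and Br6. In the products C2 is bonded to O9, and Br6 is a bromide ion. One saddle point lies between these two sides. I have three questions about it. How high is it? What happens to that height when I change the kind of energy? What happens when I change the zero of the count?

I fix the convention before any number: the scale is gas-phase electronic energy, from the separate molecules, unless noted. Energies and geometries are those of OrbMol v2, which is a neural network potential.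

I take the plain case first. The saddle point carries a barrier that comes to 2.9 kcal/mol above the isolated molecules, in electronic energy. A single initial conformer underlies the barrier.

Next comes free energy, and I need to be clear about its low modes. Treated after Grimme, each vibration has an entropy between that of a harmonic oscillator and that of a free rotor, closer to the rotor the softer the vibration, while zero-point energy and enthalpy stay harmonic. Now I place the shift. In free energy (298 K, 1 atm, low modes treated after Grimme), the barrier from the separate molecules stands 11.7 kcal/mol higher than in electronic energy. I write the result down as a barrier that comes to 14.6 kcal/mol above the separated molecules, in free energy.

Now the zero of the count. The two partners give me a second zero. I get a barrier that comes to 13.7 kcal/mol above the complex of the two partners, in electronic energy. I note the distance between the two zeros. Counting from the complex of both partners instead of the isolated molecules adds 10.8 kcal/mol to the electronic barrier. One entry remains for this second zero, and I write it down as a barrier that comes to 14.9 kcal/mol above the partners' complex, in free energy. The potential approximates ωB97M-V in def2-TZVPD.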